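Question: which bonds change in the step drawn here, how high is its barrier, and what margin belongs to a further step of its class?

In `CO[C:6]([O:3][CH2:9][C:4](C(F)F)=[CH2:1])=[S:5]>>CO[C:6](=[O:3])[S:5][CH2:1][C:4](C(F)F)=[CH2:9]`, a methoxy group sits on C6, which also bears S5 through a double bond and O3 through a single bond. O3 carries the methylene carbon C9, and C9 is joined to C4. C4 holds a difluoromethyl group, a carbon with two fluorines and one hydrogen, and it is double-bonded to the methylene end C1. The reactant `[CH2:1]=[C:4]([CH2:9][O:3][C:6](=[S:5])OC)C(F)F` is an open chain with three heteroatoms on C6.

As drawn, from left to right, this step is a concerted [3,3] rearrangement of an O-allylic thiono compound to the S-allylic thiolo compound.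

At the saddle point, S5, C6, O3, C9, C4 and C1 form a ring of six atoms, in a chair shape. S5-C1 forms and O3-C9 breaks. C6-O3 rises to a double bond and S5-C6 drops to a single bond. C9-C4 rises to a double bond and C4-C1 drops to a single bond. New in the product `[CH2:9]=[C:4]([CH2:1][S:5][C:6](=[O:3])OC)C(F)F` are the carbonyl oxygen O3 on C6, the sulfur bridge from C6 to the methylene carbon C1, and C9 as the methylene end on C4.

The two barriers are taken from the reactant at its lowest located minimum; one level serves throughout, B3LYP-D3(BJ)/def2-SVP, for geometries and harmonic frequencies too; free energies are for an ideal gas at 1 atm, 298.15 K; in this class one molecule passes through the saddle point. Zero-point energy, thermal enthalpy and entropy all change on the way up; the first two changes, and minus the temperature times the third, make the electronic barrier a free energy of activation. A correction of -1.1 kcal/mol leads from this step's barrier of 25.8 kcal/mol in electronic energy to 24.7 kcal/mol in free energy. -0.9 kcal/mol is the median correction over 236 of the class's steps, and -1.6 kcal/mol to -0.1 kcal/mol holds four in five of them; the step told here lies inside that range. With 0.9 kcal/mol taken off, the electronic barrier met the barrier in free energy within 0.8 kcal/mol in at least four of five counted steps; the same serves for a further step of the class. The rule's answer for this step is 24.9 kcal/mol, the calculated barrier 24.7 kcal/mol; they part by 0.2 kcal/mol: inside the margin.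

How often such an estimate holds was counted on some computed cases of the class; for further cases it may hold less often.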